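I make molecules for a living, so I start with what I can draw. At the reactant end of the path the ketene `O=C=C(F)F` and the alkyne `C#CCC#N` are two separate molecules. The step on the page is `O=[C:4]=[C:5](F)F.N#CC[C:1]#[CH:3]>>N#CC[C:1]1=[CH:3][C:4](=O)[C:5]1(F)F`.

The step drawn here, read from left to right, is a [2+2] cycloaddition of a ketene with an alkyne to a cyclobutenone.

Read the labels with care. In the ketene, C4 carries the oxygen and C5 carries the two fluorines, and these two carbons are joined by a double bond. In the alkyne, C3 is the open end with its hydrogen, and C1 carries a methylene group, which in turn carries the cyano group; C3-C1 is the triple bond. Each ketene carbon pairs with one alkyne carbon. Two bonds form: C4-C3 and C5-C1. C5-C4 drops to a single bond, and C3-C1 drops to a double bond. The product `N#CCC1=CC(=O)C1(F)F` has a four-membered ring with a carbonyl group, and the cyano group stays out on its methylene arm, untouched. The drawing leaves open where the top of the climb lies and how the two new bonds share the work.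

Here the level is B3LYP-D3(BJ)/def2-SVP in the gas phase, energies are told in electronic energy and a barrier is measured from the complex of the two partners, save where something else is named. Bond orders are Wiberg bond orders in the IAO basis.

Where does the transition state lie? 18% of the stretch of the path in which the bonds change lies before the transition state. Take C5-C1 and C4-C3 at that saddle point. 18% into the stretch of the path in which the bonds change, the electronic energy at B3LYP-D3(BJ)/def2-SVP in the gas phase stands at 9.7 kcal/mol above the complex of the two partners; C5-C1 is 2.75 Å long (bond order 0.10), C4-C3 is 1.94 Å long (0.37).

How high is that climb? The calculation gives a barrier of 9.7 kcal/mol above the complex of the two partners, in electronic energy at B3LYP-D3(BJ)/def2-SVP in the gas phase. Beside it stands a barrier of 13.2 kcal/mol above the complex of the two partners, in electronic energy at ωB97M-V/def2-TZVP//B3LYP-D3(BJ)/def2-SVP in the gas phase.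

Which of the two new bonds has come further at the top? C4-C3 is further along than C5-C1 at the transition state. Is this an early or a late transition state? Early or late is judged here by the bond orders: on average the two forming bonds have come 23% of their way at the transition state (early under 40%, late over 60%), which makes it early; the place on the way, in per cent of the stretch, is a second measure.

Do C4-C3 and C5-C1 change together, or one after the other? Along the path C4-C3 changes before C5-C1. For the two new bonds, C4-C3 reaches half of its change at 22% of the stretch of the path in which the bonds change, and C5-C1 reaches half of its change at 60% of that stretch. The path runs in one stage.

Next, the atoms to watch are C5 and C1. 76% into the stretch of the path in which the bonds change, the electronic energy at B3LYP-D3(BJ)/def2-SVP in the gas phase stands at 16.2 kcal/mol below the complex of the two partners; C5-C1 is 2.03 Å long (bond order 0.66), C4-C3 is 1.51 Å long (0.95). At 76% of that stretch the path is not yet at its end: the energy there lies 54.1 kcal/mol above the minimum at the product end of the path. The whole step comes out with a -70.3 kcal/mol reaction energy between the minima at the two ends of the path, in electronic energy at B3LYP-D3(BJ)/def2-SVP in the gas phase.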